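`C[Si](C)(C)[N:2]=[N+:5]=[N-:7].COC[CH:4]=[CH2:6]>>COC[C@H:4]1[N:7]=[N:5][N:2]([Si](C)(C)C)[CH2:6]1`

`C[Si](C)(C)[N:2]=[N+:5]=[N-:7].C1CC1[CH:4]=[CH2:6]>>C[Si](C)(C)[N:2]1[N:5]=[N:7][C@H:4](C2CC2)[CH2:6]1`

The pair shown is made of two reactions of a single class: each time, from left to right as drawn, a 1,3-dipolar cycloaddition of an azide to an alkene.

The methoxymethyl member and the cyclopropyl member start from the same azide, trimethylsilyl azide: an unbranched chain of N2, N5 and N7, with silicon on N2, a formal positive charge on N5 and a formal negative charge on N7. The second molecule on each left-hand side is a terminal alkene with a C4-C6 double bond, in which C6 is the methylene end and C4 carries the group. Each right-hand side holds one molecule, a ring of five atoms in the sequence N2, N5, N7, C4, C6. Two bonds form: N2-C6 joins the silylated nitrogen to the methylene end, and N7-C4 joins the terminal nitrogen to the substituted alkene carbon. C4-C6 drops to a single bond, as does N2-N5, and the formal charges on N5 and N7 are gone. The one group that is changed is the substituent on C4. The methoxymethyl member has a methoxymethyl group, attached through its methylene carbon; the cyclopropyl member has a cyclopropyl group, attached through one ring carbon. On both sides of each reaction, this group sits directly on C4, an atom whose bonds change.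

Which member has the lower, that is the more negative, reaction energy is said only for differences above 1.0 kcal/mol; both reaction energies are defined alike: the difference between the separate, relaxed molecules of the two sides, with the left-hand side subtracted; reactants and products keep their gas-phase structures, and the solvent model is applied to these in a single-point calculation; the level B3LYP-D3(BJ)/def2-SVP and electronic energy are common to the four reaction energies.

In the gas phase the reaction energy of the methoxymethyl member is -23.6 kcal/mol and that of the cyclopropyl member -19.8 kcal/mol; the two differ by 3.8 kcal/mol, with the methoxymethyl member the lower.

The methoxymethyl member has a reaction energy of -24.0 kcal/mol in a conductor-like polarizable continuum model of acetonitrile, the cyclopropyl member one of -21.2 kcal/mol: a difference of 2.8 kcal/mol, and the methoxymethyl member lies lower.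

Subtracting the methoxymethyl member's reaction energy from the cyclopropyl member's gives the energy of a formal exchange: the cyclopropyl member's reaction forwards, the methoxymethyl member's backwards.

From the gas phase to the conductor-like model of acetonitrile, -0.4 kcal/mol is the shift of the methoxymethyl member's reaction energy and -1.4 kcal/mol that of the cyclopropyl member's; that takes the difference from +3.8 kcal/mol to +2.8 kcal/mol: a change of 1.0 kcal/mol.

The count for this class covers 837 pairs built from 758 reactions: signs aside, the median is 1.0 kcal/mol for a reaction energy's shift and 0.5 kcal/mol for a difference's change, and 1.3 kcal/mol bounds the change in eight pairs out of ten; a lower member can be named in the gas phase in 574 pairs: in the conductor-like model of acetonitrile the same member is lower in 505, the other in 8, and the call is too close in 61; this pair was itself counted for the class.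

For a pair of the class that was not counted, take the difference as it stands in the gas phase and use that value in the conductor-like model of acetonitrile: eight pairs out of ten stay within 1.3 kcal/mol; the ranking is kept in 505 of 574 ranked pairs; a difference changes by 0.5 kcal/mol in the median, a reaction energy on its own shifts by 1.0 kcal/mol: at least twice as much; the 1.3 kcal/mol reflects how the differences scatter, not how accurate the continuum model is.

The rule, applied to this pair, misses by 1.0 kcal/mol, within the 1.3 kcal/mol allowed; in the gas phase as in the conductor-like model of acetonitrile, the lower reaction energy belongs to the methoxymethyl member.

How often such an estimate holds was counted on some computed cases of the class; for further cases it may hold less often.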